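`C[C:7]#[C:2]C.COc1ccc([S:9][OH:6])cc1`

Start with what you can see on the drawn structures. The alkyne is symmetric as drawn: each of its two carbons, C2 and C7, carries one methyl group. The other partner has sulfur at its centre: S9 sits on a benzene ring with a methoxy group para to it, and S9 also carries O6, which in turn carries H6. Here is the reaction as drawn: `C[C:7]#[C:2]C.COc1ccc([S:9][OH:6])cc1>>COc1ccc([S@@:9](/[C:2](C)=[CH:7]/C)=[O:6])cc1`. The step drawn here, read from left to right, is a syn addition of a sulfenic acid to an alkyne over five centres, giving the vinyl sulfoxide. Compare the two sides and you can name the changes. C7-H6 forms, C2-S9 forms and O6-H6 breaks. O6 stays on S9, and both methyl groups stay where they are.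

What would you forecast from this alone? The forecaster reasoned that the methoxy-bearing ring would make the sulfur lone pair more available and would lower the barrier somewhat. It thought that the triple bond would be a poor acceptor, which should push the barrier back up. The forecaster expected C2-S9 to begin forming ahead of any change in O6-H6, because the soft sulfur lone pair should engage the pi system readily. It reasoned that breaking O6-H6 would be costly and would wait for progress at C2-S9. The forecaster expected one transition state and no intermediate, so the path should run in a single stage. The transition state should sit near the midpoint of the path, with C2-S9 partly formed and H6 between O6 and C7.

Now walk along the path. The level is B3LYP-D3(BJ)/def2-SVP in the gas phase and the energies are given in electronic energy, unless something else is named; a barrier is counted from the complex of the two partners. By bond order is meant the Wiberg bond order in the IAO basis, by charge the IAO charge. Look at H6 and S9 on the climb. 4% into the stretch of the path in which the bonds change, the electronic energy at B3LYP-D3(BJ)/def2-SVP in the gas phase stands at 9.6 kcal/mol above the complex of the two partners; C7-H6 is 1.87 Å long (bond order 0.08), C2-S9 is 2.78 Å long (0.07), O6-H6 is 0.99 Å long (0.77).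

Where does the transition state lie? The transition state lies at 40% of the stretch of the path in which the bonds change. How high does it stand? It comes out as a 23.8 kcal/mol barrier in electronic energy above the complex of the two partners at ωB97M-V/def2-TZVP//B3LYP-D3(BJ)/def2-SVP in the gas phase. Beside it stands a 20.1 kcal/mol barrier in electronic energy above the complex of the two partners at B3LYP-D3(BJ)/def2-SVP in the gas phase. The blind forecast of 20.0 kcal/mol for the barrier in electronic energy above the complex of the two partners at B3LYP-D3(BJ)/def2-SVP in the gas phase came out 0.1 kcal/mol too low, which counts as a hit.

How far have the three bonds moved at that saddle point? The blind forecast that the transition state would be central holds: the three forming and breaking bonds have made 41% of their change in bond order at the transition state, on average: by that measure (under 40% early, over 60% late) it is central; where it lies on the way, in per cent of the stretch, is another measure. Do the bonds change together or one after the other? Along the path O6-H6 and C7-H6 change together. Now C2-S9 against O6-H6. The blind forecast that C2-S9 would change before O6-H6 along the path stays open: the calculation does not settle it. And the shape of the whole path? The forecast that the path would run in one stage holds: the path runs in one stage.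

Follow H6 and S9 to the close of the stretch. 100% into the stretch of the path in which the bonds change, the electronic energy at B3LYP-D3(BJ)/def2-SVP in the gas phase stands at 6.1 kcal/mol below the complex of the two partners; C7-H6 is 1.10 Å long (bond order 0.86), C2-S9 is 1.92 Å long (0.78), O6-H6 is 1.89 Å long (0.06). The point at 100% of that stretch is not the path's end: its energy stands 6.0 kcal/mol above the minimum at the product end of the path. The calculation gives a reaction energy of -12.1 kcal/mol in electronic energy between the minima at the two ends of the path at B3LYP-D3(BJ)/def2-SVP in the gas phase. The def2-SVP basis is too small for the bonds of oxidised sulfur. With the geometries unchanged, a better level, ωB97M-V/def2-TZVP, gives this step a reaction energy of -19.3 kcal/mol.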